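`C[O:6][CH:3](N)/[CH:2]=[CH:9]\C`

Two bonds carry this step: C9-O6 forms and C3-O6 breaks. Both involve the same oxygen, O6, which bears a methyl group on its other side.

Where does O6 start, and where does it end? In the reactant `C[O:6][CH:3](N)/[CH:2]=[CH:9]\C` it is bonded to C3, the carbon that also holds the amino group. In the product `C[O:6][CH:9](C)/[CH:2]=[CH:3]/N` it is bonded to C9, the carbon that holds a methyl group. Between C3 and C9 lies C2, so the methoxy group travels from one end of a chain of three carbons to the other end.

What becomes of the carbon chain? C2-C9 drops to a single bond. C3-C2 rises to a double bond. The amino group thus ends on an alkene carbon, and the whole change reads `C[O:6][CH:3](N)/[CH:2]=[CH:9]\C>>C[O:6][CH:9](C)/[CH:2]=[CH:3]/N`.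

Which atoms have to come together at the top of the path? At the saddle point the reacting atoms O6, C3, C2 and C9 form a ring of four atoms. The saddle point and the minima on both sides of it were optimised at B3LYP-D3(BJ)/def2-SVP in the gas phase; every further level is a single point on those structures.

How high is the climb, and how does the number differ between the levels? A convention is needed here: unless something else is named, an energy here is an electronic energy at B3LYP-D3(BJ)/def2-SVP in the gas phase, and a barrier is counted from the minimum at the reactant end of the path.

For the barrier itself, the barrier in electronic energy above the minimum at the reactant end of the path in the gas phase, always with the saddle point and the minima on both sides as optimised at B3LYP-D3(BJ)/def2-SVP, comes to 50.1 kcal/mol at B3LYP-D3(BJ)/def2-SVP, 50.3 kcal/mol at B3LYP/def2-SVP and 59.4 kcal/mol at M06-2X/def2-TZVP.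

What energy separates the two ends of the path? The geometry's own level gives a -1.7 kcal/mol reaction energy in electronic energy between the minima at the two ends of the path at B3LYP-D3(BJ)/def2-SVP in the gas phase. The second level yields a -2.2 kcal/mol reaction energy in electronic energy between the minima at the two ends of the path at B3LYP/def2-SVP//B3LYP-D3(BJ)/def2-SVP in the gas phase. The third level returns a -1.1 kcal/mol reaction energy in electronic energy between the minima at the two ends of the path at M06-2X/def2-TZVP//B3LYP-D3(BJ)/def2-SVP in the gas phase.

What remains is the distance of each single-point barrier from that of the geometry's own level, in the same order of levels. For the second level, in electronic energy in the gas phase, the change from B3LYP-D3(BJ)/def2-SVP to B3LYP/def2-SVP//B3LYP-D3(BJ)/def2-SVP moves the barrier, counted from the minimum at the reactant end of the path, by 0.2 kcal/mol, which counts as about the same. For the remaining level, in electronic energy in the gas phase, the change from B3LYP-D3(BJ)/def2-SVP to M06-2X/def2-TZVP//B3LYP-D3(BJ)/def2-SVP raises the barrier, counted from the minimum at the reactant end of the path, by 9.3 kcal/mol.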